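`O=[c:9]1[o:6][n:8][c:1](-[c:5]2ccc(Oc3ccccc3)cc2)[o:3]1`

C5-N8 has to form, and C5-C1, N8-O6 and C9-O3 have to break, in the reaction `O=[c:9]1[o:6][n:8][c:1](-[c:5]2ccc(Oc3ccccc3)cc2)[o:3]1>>O=[C:9]=[O:6].c1ccc(Oc2cc[c:5]([N:8]=[C:1]=[O:3])cc2)cc1`. The step drawn here, read from left to right, is a loss of carbon dioxide from a dioxazolone to an isocyanate (the Lossen type).

The starting material is the heterocycle `O=[c:9]1[o:6][n:8][c:1](-[c:5]2ccc(Oc3ccccc3)cc2)[o:3]1`. Its five-membered ring runs C9, O6, N8, C1, O3 and back to C9. C9 is the ring's carbonyl carbon: it carries an oxygen outside the ring and has O6 and O3 on either side. O6 links on to N8, a ring nitrogen that bears no hydrogen and no substituent. C1 is the one ring atom with a carbon substituent: it holds N8, O3 and an aryl group, attached through C5. That aryl group is a benzene ring with a phenoxy group para to C5, and the phenoxy group carries no labelled atom.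

Three bonds break in this step: C5-C1, N8-O6 and C9-O3. One bond forms: C5-N8, which moves the aryl group from carbon to nitrogen. O6-C9 rises to a double bond, and C1-O3 rises to a double bond. Two molecules come away from the ring. In carbon dioxide, `O=[C:9]=[O:6]`, C9 now stands between O6 and its carbonyl oxygen. In the isocyanate `[O:3]=[C:1]=[N:8][c:5]1ccc(Oc2ccccc2)cc1`, N8 bears the aryl group through C5 and a double bond to C1, and C1 bears a double bond to O3.

Barriers from the reactant at its lowest located minimum, in electronic energy, in the gas phase, on geometries optimised at B3LYP-D3(BJ)/def2-SVP. This step's barrier is 41.8 kcal/mol at B3LYP/def2-SVP and 41.5 kcal/mol at B3LYP-D3(BJ)/def2-SVP: it moves by -0.3 kcal/mol. Eight of ten of the 132 steps of its class computed alike show a move between -0.5 kcal/mol and -0.1 kcal/mol, with a median of -0.3 kcal/mol: this step lies inside that span. For a next step of this class computed alike: add the class's median to the barrier at B3LYP/def2-SVP and allow for 0.2 kcal/mol: so near the sum came to the barrier at B3LYP-D3(BJ)/def2-SVP in eight of ten or more of these steps. Held against this step: the sum, 41.5 kcal/mol, lies 0.0 kcal/mol from the barrier at B3LYP-D3(BJ)/def2-SVP, 41.5 kcal/mol: inside the allowance.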